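I start where the forecaster started. It could see the structures, the bonds that change, the level and the medium. It could see no number from the calculation. The step as drawn is `C[N+:7](C)(C)[N-:4][C:2](=[O:5])[c:1]1ccccn1>>C[N:7](C)C.c1cc[c:1]([N:4]=[C:2]=[O:5])nc1`.

I read the left side. N7 carries a formal positive charge and three methyl groups. N4 carries a formal negative charge and sits between N7 and the carbonyl carbon C2. C2 is double-bonded to O5 and joined to C1. C1 belongs to a ring of six atoms and stands next to the ring nitrogen.

I read the right side. The tertiary amine `CN(C)C` has left. The ring now sits on N4 in `O=C=Nc1ccccn1`.

As drawn, from left to right, this step is a Curtius-type rearrangement of an N-acyl aminimide, the carbon group passing from the acyl carbon to nitrogen as the tertiary amine leaves.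

I list the changes. C1-N4 forms. C1-C2 breaks. N4-N7 breaks. C2-N4 rises to a double bond in the drawing.

Now the forecast, in brief. The forecaster reasoned that C1 would travel from C2 to N4 while N4-N7 lengthened. The forecaster argued that the amine would have to leave to create the demand on N4 that pulls the ring across. The forecaster thought that an electron-poor pyridyl ring would be a reluctant migrator. It reasoned that this reluctance should raise the barrier. The forecaster expected C1-N4 to be partly made at the transition state. It expected N4-N7 to be stretched well beyond a single bond. The forecaster concluded that bond making and bond breaking would both stand about midway, and that the transition state would be central.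

Now I turn to the calculation, and I take the height of the step. Energies are given in electronic energy at ωB97M-V/def2-TZVP//B3LYP-D3(BJ)/def2-SVP in the gas phase, unless something else is named, and a barrier is counted from the minimum at the reactant end of the path. The calculation gives a 34.9 kcal/mol barrier in electronic energy above the minimum at the reactant end of the path at ωB97M-V/def2-TZVP//B3LYP-D3(BJ)/def2-SVP in the gas phase. The blind forecast of 32.0 kcal/mol for the barrier in electronic energy above the minimum at the reactant end of the path at ωB97M-V/def2-TZVP//B3LYP-D3(BJ)/def2-SVP in the gas phase was 2.9 kcal/mol too low. I also note a reaction energy of -30.4 kcal/mol in electronic energy between the minima at the two ends of the path at ωB97M-V/def2-TZVP//B3LYP-D3(BJ)/def2-SVP in the gas phase.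

Next I take the geometry, beginning with the forming bond. The path ends with C1-N4 at 1.39 Å at the product end of the path. The saddle point has C1-N4 at 1.91 Å at the transition state. The forecast of 1.95 Å for C1-N4 was 0.04 Å too long, which counts as a hit.

Now the bond to the departing amine. The path starts with N4-N7 at 1.46 Å at the reactant end of the path. The optimised structure has N4-N7 at 2.15 Å at the transition state. The forecast of 1.85 Å for N4-N7 was 0.30 Å too short.

One drawn bond remains. The path starts with C1-C2 at 1.52 Å at the reactant end of the path, and the saddle point has C1-C2 at 1.67 Å at the transition state.

The lengths are done. By bond order is meant the Wiberg bond order in the IAO basis, by charge the IAO charge, at B3LYP-D3(BJ)/def2-SVP. The saddle point has C1-N4 with a bond order of 0.35 at the transition state, C1-C2 with a bond order of 0.58 and N4-N7 with a bond order of 0.28. Around the carbonyl carbon I find C2-N4 with a bond order of 1.66 and C2-O5 with a bond order of 1.66.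

I check the leaving nitrogen too. The calculation has a charge of 0.17 e on N7 at the reactant end of the path, and then a charge of -0.10 e on N7 at the transition state.

Now the sequence. The path has a single stage. On the timing, along the path C1-N4 lags behind N4-N7. Along the path C1-C2 and C1-N4 change together.

How far has each bond come? I take the forming bond: C1-N4 has covered 32% of the way to its product bond order at the transition state. I take the bond to the carbonyl carbon: C1-C2 has covered 40% of the way to its product bond order. I take the bond to the amine: N4-N7 has covered 72% of the way to its product bond order. Against the forecast that bond making and bond breaking would both stand about midway, I find C1-N4 short of midway and N4-N7 past it. One figure covers the set: the three forming and breaking bonds have made 48% of their change in bond order on average.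

Where does that place the saddle point on the path? The blind forecast that the transition state would be central holds: the transition state is central.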